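Bonds to look at in `C[N@H+:3]([O-:7])[CH2:9]O>>C[NH:3][O:7][CH2:9]O`: C9-O7 to make, C9-N3 to break. The class of this step gathers steps that start from one molecule, drawn from a public data set and recomputed alike, in each of which, as here, a carbon-oxygen bond forms and a carbon-nitrogen bond breaks. Membership goes by the changing bonds and by which of them share an atom, not by what else the molecule bears; the largest member has 10 non-hydrogen atoms.

The reactant `C[N@H+:3]([O-:7])[CH2:9]O` has five non-hydrogen atoms, built around N3. N3 carries four substituents: a methyl group, one hydrogen, O7 and the methylene carbon C9. It bears the formal plus charge and is drawn as a stereocentre with a defined configuration. O7 is bonded to N3 alone and bears the formal minus charge, so the two formal charges stand on directly bonded atoms. C9 has two hydrogens and is bonded to N3 on one side and to a hydroxyl oxygen on the other. The two changing bonds share C9, and their other ends, N3 and O7, are neighbours. C9 has to leave N3 and attach to O7: C9-N3 breaks, and C9-O7 forms in the same step. The product `C[NH:3][O:7][CH2:9]O` carries no formal charges. In it, O7 links N3 and C9 through the new bond, C9 bears two oxygens, and N3 bears three substituents and is no longer drawn as a stereocentre.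

Electronic energies in the gas phase, barriers from the minimum at the reactant end of the path; both levels on geometries from B3LYP-D3(BJ)/def2-SVP. This step's barrier reads 56.4 kcal/mol at B3LYP/def2-SVP and 57.2 kcal/mol at B3LYP-D3(BJ)/def2-SVP, a move by +0.8 kcal/mol. In its class, 145 steps computed alike, the same change comes to +0.8 kcal/mol in the median and to between +0.2 kcal/mol and +1.2 kcal/mol in eight of ten: this step lies inside that span. For a next step computed alike expect the barrier at B3LYP-D3(BJ)/def2-SVP within 0.6 kcal/mol of its barrier at B3LYP/def2-SVP plus the class's median: eight of ten or more of the counted steps lay inside. Left as it stands, this step's 56.4 kcal/mol at B3LYP/def2-SVP lies 0.8 kcal/mol from its barrier at B3LYP-D3(BJ)/def2-SVP; once the median is added the distance is 0.0 kcal/mol (the sum: 57.2 kcal/mol): within the allowance. This step is one of the 145 steps counted.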